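How far along its path does the saddle point of this step lie, and does the step go with others of its kind?

Begin at the reactant end of the path, before any bond has started to change. The whole step, with its atoms labelled, is `Cl[C:8]1=[CH:3][C:4](=[O:2])[C:1](=[O:5])[O:6]1>>Cl[C:8]([CH:3]=[C:4]=[O:2])=[O:6].[C-:1]#[O+:5]`. The step drawn here, read from left to right, is a loss of carbon monoxide from a furan-2,3-dione to an alpha-oxoketene.

Take the reactant atom by atom. It is a five-membered ring of four carbons and one oxygen. Walking round it from the oxygen, we meet O6, C8, C3, C4 and C1, and C1 closes back onto O6. C8 carries the chlorine and is joined to C3 by a double bond. C3 carries the one hydrogen of the molecule. C4 carries a carbonyl oxygen, O2, and C1 carries another, O5, so the two carbonyl groups sit on neighbouring carbons, joined through C1-C4. C1 is also bound to the ring oxygen O6.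

Now read across the arrow. Two bonds break, O6-C1 and C1-C4, and both of them end at C1. No new connection forms anywhere in the step. C1 starts with three bonded neighbours, C4, O5 and O6, and ends with one, O5. The pair C1 and O5 leaves as `[C-:1]#[O+:5]`, drawn with a formal negative charge on C1 and a formal positive charge on O5. The C1-O5 bond is drawn double in the reactant and triple in this small molecule.

What stays behind is the open chain `Cl[C:8]([CH:3]=[C:4]=[O:2])=[O:6]`. O6 starts with two neighbours, C1 and C8, and ends with one, C8. The O6-C8 bond rises to a double bond, so O6 is now a carbonyl oxygen on C8, and C8 still bears the chlorine. The C3-C8 bond drops to a single bond. The C4-C3 bond rises to a double bond, so C4 now stands between C3 and O2 with a double bond to each, at the ketene end of the chain. C3 keeps its hydrogen throughout.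

Beyond the chlorine and that hydrogen, the ring carries no other substituent. Every atom of the ring takes part in a bond that changes, and the chlorine and the hydrogen stand directly on two of them, C8 and C3.

At B3LYP-D3(BJ)/def2-SVP in the gas phase: electronic energies, counted from the minimum at the reactant end of the path; a bond's progress is the share made of its change in Wiberg bond order between the path's two ends. 17.6 kcal/mol up to the saddle point, +5.5 kcal/mol from end to end of the path. The saddle point in numbers: O6-C1 2.13 Å (bond order 0.20) and C1-C4 1.91 Å (bond order 0.48). At the saddle point the two breaking bonds have come 62% of their way on the mean; its class, 158 steps computed alike, has a median of 69%, with eight of ten from 65% to 74%: this step lies under the lower end of that span. Of these steps the half with a reaction energy of +18.8 kcal/mol or under has its saddle points at a median of 67%, the other half at 72%: in this class the bonds have come less far at the saddle points of the less uphill steps; this step is of the less uphill half. Three classes computed alike, in the order of their median reaction energies, each with that median and with the median of how far the bonds have come at its saddle points: 166 steps of the kind a 1,3-dipolar cycloaddition of a nitrile ylide to an alkene: -61.9 kcal/mol, 23%; 162 steps of the kind a [3,3]-sigmatropic rearrangement of an allylic cyanate or thiocyanate to an isocyanate or isothiocyanate: -29.8 kcal/mol, 38%; this step's own class, 158 steps: +18.8 kcal/mol, 69%. Over the steps of this step's class the bond in O6-C1's place is the further along at the saddle point in 78 of every 100, the one in C1-C4's place in 0; in 22 the two are level or no call can be made; in this step O6-C1 is the further along. In this step's class the bonds have come within 5 points of the class's median in eight of ten or more of the steps: so much to allow for on a next step of the class; less far the less uphill that next step is. At the more reliable ωB97M-V/def2-TZVP the median reaction energy for the 1,3-dipolar cycloaddition of a nitrile ylide to an alkene would be about -70 kcal/mol in place of -61.9 kcal/mol.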